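The bonds to be made and broken can be read from the reaction as drawn, `FC(F)(F)c1ccc([C:8]#[CH:6])cc1.C[S:3][OH:4]>>C[S@@:3]([C:8](c1ccc(C(F)(F)F)cc1)=[CH2:6])=[O:4]`: C6-H4 and C8-S3 are new on the product side, and O4-H4 is gone. As drawn, from left to right, this step is a syn addition of a sulfenic acid to an alkyne over five centres, giving the vinyl sulfoxide. On the left stand two molecules, both drawn with no formal charges. The alkyne `[CH:6]#[C:8]c1ccc(C(F)(F)F)cc1` is a benzene ring with two substituents para to each other, a trifluoromethyl group and an ethynyl group. Within the ethynyl group, C8 is the carbon attached to the ring and C6 is the terminal carbon, which carries one hydrogen, and the bond between them, C6-C8, is drawn triple. The sulfenic acid `C[S:3][OH:4]` is a chain of three heavy atoms: a methyl group sits on S3, S3 is joined by a single bond to O4, and O4 carries H4. On the right stands one molecule, the vinyl sulfoxide `[CH2:6]=[C:8](c1ccc(C(F)(F)F)cc1)[S@:3](C)=[O:4]`. H4 passes from O4 to C6, which becomes a methylene end with two hydrogens. C8 carries the aryl ring and S3, and C6-C8 is drawn double in this molecule. Each alkyne carbon has therefore taken up one new partner, the sulfur at the ring-bearing carbon and the hydrogen at the terminal one. S3 has three drawn neighbours: the methyl carbon, C8 and O4. Its link to O4 is drawn double, and O4 stands as a terminal oxygen. The drawing gives S3 a defined configuration. The geometries come from B3LYP-D3(BJ)/def2-SVP and stay the same at both levels; a reaction energy is the difference between the separate, relaxed molecules of the two sides; all energies are electronic energies in the gas phase. This step's reaction energy reads -26.7 kcal/mol at B3LYP-D3(BJ)/def2-SVP and -31.3 kcal/mol at ωB97M-V/def2-TZVP: a shift of -4.6 kcal/mol. Within the class, over 339 counted steps, the same change of level shifts the reaction energy by -4.4 kcal/mol in the median, by -5.1 kcal/mol to -2.8 kcal/mol in eight of ten; this step, one of those counted, lies inside that span. On a further step of the class, the class's rule gives that step's reaction energy at ωB97M-V/def2-TZVP as the one at B3LYP-D3(BJ)/def2-SVP less 4.4 kcal/mol, with a margin of 1.6 kcal/mol, as far as that span reaches from the median; such a margin covers the move from one level to the other and says nothing of the error left at the second. Worked on this step, -26.7 kcal/mol less 4.4 kcal/mol makes -31.1 kcal/mol; at ωB97M-V/def2-TZVP the calculation gives -31.3 kcal/mol, a gap of 0.2 kcal/mol, inside the margin; without the median shift the two values lie 4.6 kcal/mol apart.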